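What sits at the reacting atoms of this step, and which bonds change?

Read the groups off the drawing of the step: `C[C:6]1=[C:1](c2ccccc2)[N:2](C)[C:3](=[O:8])[C:5]1=O>>C[C:6](/[C:1](c1ccccc1)=[N:2]/C)=[C:5]=O.[C-:3]#[O+:8]`. As drawn, from left to right, this step is a loss of carbon monoxide from a pyrrole-2,3-dione to an imidoylketene.

The reactant is a five-membered ring of four carbons and one nitrogen, running through C6, C1, N2, C3 and C5 and closing back on C6. N2 carries a methyl group and stands between C1 and C3. C1 carries a phenyl group and is double-bonded to C6. C6 carries the other methyl group and is also bonded to C5. C3 and C5 are neighbouring carbonyl carbons: the oxygen on C3 is labelled O8, while the oxygen on C5 has no label. C3 is bonded to N2 as the carbonyl carbon of an amide, and neither C3 nor C5 carries a hydrogen.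

Two bonds break, N2-C3 and C3-C5, and both of them belong to C3. C3 and O8 make up the small product, carbon monoxide, drawn with a formal negative charge on C3 and a formal positive charge on O8, and C3-O8 rises to a triple bond. The other product is an open chain with no formal charges. In it, N2-C1 rises to a double bond, which gives the imine unit. C6-C1 drops to a single bond. C5-C6 rises to a double bond, and C5 is then doubly bonded to both C6 and its oxygen, as the ketene unit.

A barrier is counted from the reactant at its lowest located minimum; no structure was relaxed in a solvent model: each such model acts on the gas-phase geometries as they are; the level is B3LYP-D3(BJ)/def2-SVP throughout, and the kind of energy is electronic. This step has a barrier of 55.7 kcal/mol in a conductor-like polarizable continuum model of acetonitrile and one of 57.3 kcal/mol in the SMD (solvation model based on density) continuum model of acetonitrile, a shift of +1.6 kcal/mol with the change of model. Across the 245 steps counted in this class, this change of model moves the barrier by +1.6 kcal/mol in the median; +1.3 kcal/mol to +1.9 kcal/mol covers eight of ten steps; this step belongs to those counted and lies within that span. Should a further step of the class come up, its barrier in the conductor-like model of acetonitrile plus 1.6 kcal/mol stands for the one in the SMD model of acetonitrile, the margin being 0.3 kcal/mol, the farthest that the span runs from its median; what the margin covers is the shift's spread among the counted steps, not a model's error. Put to this step, the rule gives 55.7 kcal/mol plus 1.6 kcal/mol, or 57.3 kcal/mol: to the tenth the barrier computed in the SMD model of acetonitrile; the barrier in the conductor-like model of acetonitrile, left as it is, lies 1.6 kcal/mol from the value computed in the SMD model of acetonitrile.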